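`CC(=O)[CH:6]=[N+:5]=[N-:1].CC[CH:8]=[C:7](C)C`

Can you walk me through how these two molecules join into one ring?

Gladly, and we start with the ring itself. The atoms that react form a ring of five: C6, N5, N1, C8 and C7, closing back on C6. Here is the reaction as drawn: `CC(=O)[CH:6]=[N+:5]=[N-:1].CC[CH:8]=[C:7](C)C>>CC[C@H:8]1[N:1]=[N:5][C@@H:6](C(C)=O)[C:7]1(C)C`.

The step drawn here, read from left to right, is a 1,3-dipolar cycloaddition of a diazo compound to an alkene.

Read the left side atom by atom. In `CC(=O)[CH:6]=[N+:5]=[N-:1]` a chain of three atoms runs C6, N5, N1. C6 carries one hydrogen and the carbonyl group, and it is double-bonded to N5. N5 bears the formal positive charge and N1 the formal negative charge. In `CC[CH:8]=[C:7](C)C` C7 and C8 share the double bond. C7 carries two methyl groups; C8 carries one hydrogen and an ethyl group.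

Now read the right side. The ring in `CC[C@H:8]1[N:1]=[N:5][C@@H:6](C(C)=O)[C:7]1(C)C` has five atoms, and N1 and N5 are joined by a double bond. Two bonds form: C6-C7 joins the carbon end of the chain to the carbon with the two methyl groups, and N1-C8 joins the nitrogen end to the carbon with the ethyl group. C6-N5 drops to a single bond, and C7-C8 drops to a single bond.

For the path ahead, unless something else is named, an energy here is an electronic energy at B3LYP-D3(BJ)/def2-SVP in the gas phase and a barrier is counted from the complex of the two partners. Also, the bond orders are of Wiberg's kind, in the IAO basis. The path has a single stage.

Take the distance from C6 to C7 and the distance from N1 to C8. Once 25% of the stretch of the path in which the bonds change lies behind, the electronic energy at B3LYP-D3(BJ)/def2-SVP in the gas phase has come to 22.5 kcal/mol above the complex of the two partners; C6-C7 measures 2.45 Å (bond order 0.17), N1-C8 measures 2.31 Å (0.19).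

Where does the transition state lie on the path? The transition state comes at 41% of the stretch of the path in which the bonds change. The height of that saddle point in the calculation is a 25.1 kcal/mol barrier above the complex of the two partners, in electronic energy at B3LYP-D3(BJ)/def2-SVP in the gas phase. Right beside it stands a 27.4 kcal/mol barrier above the complex of the two partners, in electronic energy at ωB97M-V/def2-TZVP//B3LYP-D3(BJ)/def2-SVP in the gas phase.

Which of the two new bonds has come further at the transition state? N1-C8 and C6-C7 are about equally far along at the transition state. And is this transition state early or late? Early or late is judged here by the bond orders: on average the two forming bonds have come 36% of their way at the transition state (early under 40%, late over 60%), which makes it early; the place on the way, in per cent of the stretch, is a second measure.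

Back to the same atom pairs, C6 with C7 and N1 with C8. Once 51% of the stretch of the path in which the bonds change lies behind, the electronic energy at B3LYP-D3(BJ)/def2-SVP in the gas phase has come to 23.6 kcal/mol above the complex of the two partners; C6-C7 measures 2.17 Å (bond order 0.47), N1-C8 measures 2.06 Å (0.50). The point at 51% of that stretch is not the path's end: its energy stands 38.6 kcal/mol above the minimum at the product end of the path. The step as drawn carries a -15.0 kcal/mol reaction energy between the minima at the two ends of the path, in electronic energy at B3LYP-D3(BJ)/def2-SVP in the gas phase.

Do C6-C7 and N1-C8 change together or one after the other? Along the path N1-C8 and C6-C7 change together. Where is each of the two new bonds half changed? C6-C7 is half changed at 51% of the stretch of the path in which the bonds change, and N1-C8 is half changed at 50% of that stretch. On the same geometries the more reliable ωB97M-V/def2-TZVP gives this step a reaction energy of -24.0 kcal/mol.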